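`CC(C)O/[C:9]([CH:7]=[CH2:11])=[CH:8]/[CH:1]=[CH:2]\[CH3:3]>>CC(C)O[C:9](=[CH:7]/[CH3:11])/[CH:8]=[CH:1]\[CH:2]=[CH2:3]`

`CC(C)(C)O/[C:9]([CH:7]=[CH2:11])=[CH:8]/[CH:1]=[CH:2]\[CH3:3]>>CC(C)(C)O[C:9](=[CH:7]/[CH3:11])/[CH:8]=[CH:1]\[CH:2]=[CH2:3]`

The two reactions shown share their class: either one, taken from left to right as drawn, is a [1,7]-sigmatropic hydrogen shift.

The isopropoxy member and the tert-butoxy member share one carbon chain of seven atoms, running C11, C7, C9, C8, C1, C2, C3, and the bonds along it change alike in both. On the left-hand side of each reaction, C3 is a methyl end carrying H3, C11 is a methylene end, and the double bonds are C7-C11, C8-C9 and C1-C2. On the right-hand side, C11 is the methyl end and C3 the methylene end. The new bond is H3-C11, and H3-C3 is gone. C3-C2, C1-C8 and C9-C7 each rise to a double bond, and C2-C1, C8-C9 and C7-C11 each drop to a single bond. The one group that is changed is the one on C9: isopropoxy in the isopropoxy member, tert-butoxy in the tert-butoxy member. On both sides it is bonded through its oxygen to C9, an atom whose bonds to C8 and C7 change. C7 alone separates C9 from C11, and C8, C1 and C2 separate it from C3.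

In the solvent model no structure is relaxed again: reactants and products stand as optimised in the gas phase; what is compared throughout is the electronic reaction energy at B3LYP-D3(BJ)/def2-SVP; either member's reaction energy is a difference between the reactant and the product, each at its lowest located minimum: right-hand side less left-hand side; which member has the lower, that is the more negative, reaction energy is said only for differences above 1.0 kcal/mol.

Taken in the gas phase, the reaction energy is 2.3 kcal/mol in the isopropoxy member's case and 0.9 kcal/mol in the tert-butoxy member's; the two differ by 1.4 kcal/mol, with the tert-butoxy member the lower.

In a conductor-like polarizable continuum model of toluene, 2.5 kcal/mol is computed as the reaction energy of the isopropoxy member, 1.2 kcal/mol as that of the tert-butoxy member: a difference of 1.3 kcal/mol, and the tert-butoxy member lies lower.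

Run the tert-butoxy member's reaction forwards and the isopropoxy member's backwards, on paper: the energy of that exchange is the tert-butoxy member's reaction energy less the isopropoxy member's.

The isopropoxy member's reaction energy shifts by +0.2 kcal/mol between the gas phase and the conductor-like model of toluene; the tert-butoxy member's shifts by +0.3 kcal/mol; the difference was -1.4 kcal/mol and becomes -1.3 kcal/mol: a change of 0.1 kcal/mol.

For 140 pairs from 63 reactions of the class, 0.1 kcal/mol is the median size of a difference's change, 0.1 kcal/mol that of a reaction energy's shift; in eight pairs out of ten the change is 0.3 kcal/mol or less; for the 90 pairs that can be ranked in the gas phase, the ranking in the conductor-like model of toluene is the same in 88, reversed in none and too close to call in 2; this pair is part of that count.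

If a further pair from the class is to be judged, no correction is applied: the difference in the gas phase is taken over in the conductor-like model of toluene, and eight times out of ten that misses by 0.3 kcal/mol or less; in 88 of the 90 ranked pairs the lower member stays the same; for a single reaction energy the median shift, 0.1 kcal/mol, is not above the 0.1 kcal/mol by which a difference changes; what is measured is the change of medium, not the error of the continuum model.

This pair's own difference changes by 0.1 kcal/mol between the two settings, within the rule's 0.3 kcal/mol; and the tert-butoxy member keeps the lower reaction energy from the gas phase to the conductor-like model of toluene.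

How often such an estimate holds was counted on some computed cases of the class; for further cases it may hold less often.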